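`CC(=O)c1ccc([C:5](/[CH:2]=[CH:4]\[CH:9]=[CH2:8])=[O:1])cc1`

The ketone carbon C5 carries two things: a benzene ring with an acetyl group para to it, and a four-carbon chain running C2, C4, C9, C8 with two double bonds. The chain stops at the methylene end C8, and O1 is the ketone oxygen on C5. The step as drawn is `CC(=O)c1ccc([C:5](/[CH:2]=[CH:4]\[CH:9]=[CH2:8])=[O:1])cc1>>CC(=O)c1ccc([C:5]2=[CH:2][CH:4]=[CH:9][CH2:8][O:1]2)cc1`.

As drawn, from left to right, this step is a 6 pi electrocyclic ring closure.

C8-O1 forms as the new bond. C5-O1 drops to a single bond, and C2-C5 rises to a double bond. C4-C2 drops to a single bond, C9-C4 rises to a double bond, and C8-C9 drops to a single bond. The product holds a six-membered ring with one oxygen in it.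

The forecaster assumed that the lowest form of the reactant would be an extended one, with the ketone conjugated to both the chain and the ring. It reasoned that some of that conjugation would be given up on the way to the saddle point. It reasoned that the main cost would be bending the chain until O1 could reach C8. The forecaster thought that the polarised carbonyl would help, with O1 attacking C8 as a nucleophile. For the product, the forecaster argued that a strong carbonyl pi bond and the conjugation of the open form would be lost. It reasoned that a carbon-oxygen single bond and a ring ether with the aryl group still conjugated would be gained. It concluded that these would roughly balance and would leave the product uphill.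

Unless something else is named, barriers are counted from the reactant at its lowest located minimum and given in electronic energy, in the gas phase, at ωB97M-V/def2-TZVP//B3LYP-D3(BJ)/def2-SVP.

Start from the bare electronic energy, where the calculation finds a 22.3 kcal/mol barrier at ωB97M-V/def2-TZVP//B3LYP-D3(BJ)/def2-SVP in the gas phase, in electronic energy, above the reactant at its lowest located minimum. The blind forecast of 25.0 kcal/mol for the barrier in electronic energy above the reactant at its lowest located minimum at ωB97M-V/def2-TZVP//B3LYP-D3(BJ)/def2-SVP in the gas phase proved 2.7 kcal/mol too high.

Zero-point energy comes next, with a 22.1 kcal/mol barrier at ωB97M-V/def2-TZVP//B3LYP-D3(BJ)/def2-SVP in the gas phase, in electronic energy with zero-point energy, above the reactant at its lowest located minimum. The enthalpy step on the ladder is a 21.3 kcal/mol barrier at ωB97M-V/def2-TZVP//B3LYP-D3(BJ)/def2-SVP in the gas phase, in enthalpy, above the reactant at its lowest located minimum. Then stands a 23.7 kcal/mol barrier at ωB97M-V/def2-TZVP//B3LYP-D3(BJ)/def2-SVP in the gas phase, in free energy (harmonic, 1 atm), above the reactant at its lowest located minimum.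

The standard state of a free energy for a dissolved species is the agreed reference concentration at which every species is taken to stand.

On the other standard state there stands a 23.7 kcal/mol barrier at ωB97M-V/def2-TZVP//B3LYP-D3(BJ)/def2-SVP in the gas phase, in free energy (harmonic, 1 M), above the reactant at its lowest located minimum. Treating the low modes after Grimme gives a 23.2 kcal/mol barrier at ωB97M-V/def2-TZVP//B3LYP-D3(BJ)/def2-SVP in the gas phase, in free energy (low modes after Grimme, 1 atm), above the reactant at its lowest located minimum. Its partner on the other standard state is a 23.2 kcal/mol barrier at ωB97M-V/def2-TZVP//B3LYP-D3(BJ)/def2-SVP in the gas phase, in free energy (low modes after Grimme, 1 M), above the reactant at its lowest located minimum. At B3LYP-D3(BJ)/def2-SVP in the gas phase, free energy (low modes after Grimme, 1 atm) in place of electronic energy moves the barrier, counted from the reactant at its lowest located minimum, by 0.9 kcal/mol: the two values count as about the same.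

The count can also begin at the minimum that the path itself starts from. From there the climb is a 16.8 kcal/mol barrier at ωB97M-V/def2-TZVP//B3LYP-D3(BJ)/def2-SVP in the gas phase, in electronic energy, above the minimum at the reactant end of the path.

Now to where the step leads. The calculation finds a reaction energy of -3.3 kcal/mol at ωB97M-V/def2-TZVP//B3LYP-D3(BJ)/def2-SVP in the gas phase, in electronic energy, between the reactant and the product, each at its lowest located minimum. The blind forecast of 1.0 kcal/mol for the reaction energy in electronic energy between the reactant and the product, each at its lowest located minimum at ωB97M-V/def2-TZVP//B3LYP-D3(BJ)/def2-SVP in the gas phase proved 4.3 kcal/mol too high. The step shows a reaction energy of -8.6 kcal/mol at ωB97M-V/def2-TZVP//B3LYP-D3(BJ)/def2-SVP in the gas phase, in electronic energy, between the minima at the two ends of the path. The step also has a reaction energy of -6.3 kcal/mol at B3LYP-D3(BJ)/def2-SVP in the gas phase, in electronic energy, between the minima at the two ends of the path.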